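`C[C:5]#[N+:8][O-:6].CO/[CH:2]=[CH:7]\C`

Notes to self on this one. Five atoms make up the ring in which the bonds change: C5, N8 and O6 come from one molecule, C2 and C7 from the other. The whole reaction, with labels: `C[C:5]#[N+:8][O-:6].CO/[CH:2]=[CH:7]\C>>CO[C@@H:2]1[O:6][N:8]=[C:5](C)[C@@H:7]1C`.

The first molecule is acetonitrile oxide, `C[C:5]#[N+:8][O-:6]`. C5 carries a methyl group and a triple bond to N8. N8 has a formal positive charge and a single bond to O6, and O6 has a formal negative charge. The second molecule is the alkene `CO/[CH:2]=[CH:7]\C`. C2 and C7 share its double bond. C2 carries a methoxy group and one hydrogen; C7 carries a methyl group and one hydrogen. As drawn, the methoxy group and the methyl group on C7 stand on the same side of the double bond.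

Now the bonds. Two bonds form, one at each end of the chain that runs through N8: C5-C7 forms between the two carbons, and O6-C2 forms between the oxygen and the methoxy-bearing carbon. In the same step, C5-N8 drops to a double bond and C7-C2 drops to a single bond. O6 stays attached to N8.

The product is `CO[C@@H:2]1[O:6][N:8]=[C:5](C)[C@@H:7]1C`, a five-membered ring. Going round it: O6, N8, C5, C7, C2, then back to O6. C5 holds on to its methyl group and is the ring carbon double-bonded to N8. C7 keeps its methyl group and sits between C5 and C2. C2 keeps its methoxy group and is bonded to the ring oxygen O6 and to C7. The product is drawn with a defined configuration at both C2 and C7.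

As drawn, this reaction is a 1,3-dipolar cycloaddition of a nitrile oxide to an alkene; a card of that class is counted over 43 such reactions that we have computed ourselves, each with a path that joins its two ends; all of them pair a nitrile oxide with a (Z)-1,2-disubstituted alkene, and vary in the group on the nitrile oxide's carbon and in the (Z) group across the double bond from the methyl group. At ωB97M-V/def2-TZVP//B3LYP-D3(BJ)/def2-SVP in the gas phase, all energies are electronic; a barrier counts from the separated molecules. The card's median barrier is 10.3 kcal/mol, and eight of ten of its barriers lie between 7.0 kcal/mol and 14.9 kcal/mol. With each member left out in turn, the median of the others misses its barrier by 2.7 kcal/mol on the mean and comes within two kcal/mol for 37% of them. This reaction's own estimate, made without it, is 10.2 kcal/mol. Computed for this reaction itself, the barrier is 12.5 kcal/mol. Against the card's middle eight tenths this barrier lies inside the span. The estimate came out 2.3 kcal/mol too low, a miss about as large as the card's mean error of 2.7 kcal/mol. At the saddle point, C5-C7 measures 2.18 Å to 2.34 Å in eight of ten of the card's reactions, 2.25 Å by the card's estimate and 2.21 Å in the calculation; O6-C2 measures 2.32 Å to 2.65 Å in eight of ten of the card's reactions, 2.47 Å by the card's estimate and 2.49 Å in the calculation. By how far its bonds have changed, this is an early transition state.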